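Student: In `C=[C:5]1NO[CH:8]([NH:6]C)[CH2:4]1>>C=[C:5](NO[CH:8]=[CH2:4])[NH:6]C`, which bonds have to change, and how high does the barrier come out?

Tutor: Begin with the drawing of the reactant, `C=[C:5]1NO[CH:8]([NH:6]C)[CH2:4]1`. It is a ring of five atoms: C5, a ring nitrogen, a ring oxygen, C8 and C4. C5 carries an exocyclic methylene group and sits next to the ring nitrogen. C8 sits next to the ring oxygen and carries the methylamino group, whose nitrogen is N6. C4 is a plain methylene between C5 and C8.

Now set the product beside it, `C=[C:5](NO[CH:8]=[CH2:4])[NH:6]C`. The ring is gone. The bond C5-C4 breaks, the bond N6-C8 breaks, and a new bond N6-C5 forms. The bond C8-C4 rises to a double bond, so that the oxygen carries a vinyl group in the product. C5 keeps its methylene group and has two nitrogen neighbours. The four reacting atoms, C5, C4, C8 and N6, form a ring of four atoms at the transition state.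

What would one say from the structures alone? A forecaster who saw no number reasoned that a shift of nitrogen within four centres has no comfortable orbital phasing and should therefore be costly. It reasoned that C5 would be a poor partner for the lone pair of N6, and that C4 would have nothing to stabilise charge. From this the forecaster expected a stretched C5-C4 bond at the saddle point, since it thought that this cleavage would open the ring. The forecaster expected the new N6-C5 bond to be long there, because attack of nitrogen on C5 should be the reluctant part. It guessed accordingly that C5-C4 would be further along than N6-C5.

Now the geometry. The calculation gives 1.57 Å for N6-C5 and 2.10 Å for C5-C4 and 1.55 Å for N6-C8 at the transition state. On the forming bond: the forecast of 2.10 Å for N6-C5 came out 0.53 Å too long. On the breaking ring bond: the forecast of 2.20 Å for C5-C4 came out 0.10 Å too long, which counts as a hit.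

How far has each bond come? A word on the measure: the bond orders are of Wiberg's kind, in the IAO basis and the charges are IAO charges, at B3LYP-D3(BJ)/def2-SVP on the data set's geometries. On the two bonds to nitrogen: N6-C5 has made 70% of its change in bond order at the transition state, and N6-C8 has made 14% of its change in bond order. For the ring bond, C5-C4 has made 55% of its change in bond order. The calculation finds that at the transition state, N6-C5 is further along than N6-C8, and that at the transition state, N6-C8 is less advanced than C5-C4. On C5-C4 against N6-C5: the blind forecast that C5-C4 would be further along than N6-C5 at the transition state has the numbers leaning against it: they put N6-C5 ahead, though not by enough on every measure for a firm call. For the step as a whole, the three forming and breaking bonds have made 46% of their change in bond order on average at the transition state, and the saddle point is central.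

Where does the charge sit in the ring of four? The calculation gives C4 with a charge of -0.53 e at the transition state and N6 with a charge of -0.12 e.

Only now the energies, and a convention for them: unless something else is named, an energy here is an electronic energy at B3LYP-D3/TZVP in the gas phase, and a barrier is counted from the reactant as the data set optimised it on its own. Bond orders and charges are ours, at B3LYP-D3(BJ)/def2-SVP on the geometries of the RGD1 data set; the energies are that set's own, at B3LYP-D3/TZVP; the set assigned the saddle point to this reaction with a trained classifier, and it reports no path followed from it at a DFT level. For the forward step the calculation gives an 85.2 kcal/mol barrier in electronic energy at B3LYP-D3/TZVP in the gas phase (above the reactant as the data set optimised it on its own). On that height: the blind forecast of 45.0 kcal/mol for the barrier in electronic energy at B3LYP-D3/TZVP in the gas phase (above the reactant as the data set optimised it on its own) came out 40.2 kcal/mol too low. Comparing the two sides, the calculation gives a reaction energy in electronic energy at B3LYP-D3/TZVP in the gas phase (between the molecules of the two sides, each as the data set optimised it on its own) that comes to 10.5 kcal/mol. For the way back it gives a reverse barrier in electronic energy at B3LYP-D3/TZVP in the gas phase (above the product as the data set optimised it on its own) that comes to 74.7 kcal/mol.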